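`O=Cc1cccc([C:4]#[N+:6][S-:9])c1.Cl[C:2]#[CH:3]>>O=Cc1cccc(-[c:4]2[n:6][s:9][c:2](Cl)[cH:3]2)c1`

`COCc1cccc([C:4]#[N+:6][S-:9])c1.Cl[C:2]#[CH:3]>>COCc1cccc(-[c:4]2[n:6][s:9][c:2](Cl)[cH:3]2)c1`

Taken from left to right as drawn, the one reaction is a 1,3-dipolar cycloaddition of a nitrile sulfide to an alkyne and so is the other.

One group is all that separates the two: a formyl group in the formyl member, a methoxymethyl group in the methoxymethyl member. Left-hand side, both reactions: two molecules. The first is a benzene ring carrying that group and, meta to it, the nitrile sulfide chain, with C4 on the ring, a triple bond from C4 to N6, and S9 at the end. N6 is drawn with a positive formal charge, S9 with a negative one. The second is the alkyne, chlorine on C2 and hydrogen on C3, with a triple bond between them.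

Right-hand side, both reactions: one molecule, a benzene ring carrying a new ring of five members, made up of one nitrogen, one sulfur and three carbons. Two bonds form: C4-C3 and S9-C2. No bond is drawn as breaking outright, but C4-N6 and C3-C2, triple on the left-hand side, are ring bonds here, and the formal charges on N6 and S9 are gone.

Now the changed group. It stands on no atom whose bonds change, and next to none. The benzene carbon carrying it lies three bonds from C4 on the left-hand side, and three bonds from C4 on the right-hand side, where C4 belongs to the new ring.

A reaction energy is, for both members, the difference between the separate, relaxed molecules of the two sides, left-hand side subtracted from right-hand side; what is compared throughout is the electronic reaction energy at B3LYP-D3(BJ)/def2-SVP; lower means further towards the negative; at 1.0 kcal/mol or less apart, two reaction energies are too close to call; the four numbers rest on the structures optimised in the gas phase.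

The formyl member's reaction energy in the gas phase amounts to -85.7 kcal/mol, the methoxymethyl member's to -84.3 kcal/mol: the formyl member is lower in reaction energy by 1.4 kcal/mol.

Taken in a conductor-like polarizable continuum model of toluene, the reaction energy is -83.9 kcal/mol in the formyl member's case and -82.5 kcal/mol in the methoxymethyl member's: a difference of 1.4 kcal/mol, and the formyl member lies lower.

The difference, the methoxymethyl member's reaction energy less the formyl member's, is what a formal exchange would cost or give: the methoxymethyl member's reaction forwards together with the formyl member's backwards.

On going from the gas phase to the conductor-like model of toluene the reaction energy of the formyl member shifts by +1.8 kcal/mol, the one of the methoxymethyl member by +1.8 kcal/mol; the difference is +1.4 kcal/mol both times: unchanged to the tenth.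

From 281 reactions of this class 363 pairs were formed and counted: a pair's difference changes by a median of 0.2 kcal/mol, against 1.8 kcal/mol for a reaction energy alone, both as sizes; in eight pairs out of ten the change is 0.6 kcal/mol or less; a lower member is named in the gas phase in 186 pairs; in the conductor-like model of toluene that member stays lower in 176, gives way in none, and the call is too close in 10; this pair was itself counted.

If a further pair from the class is to be judged, take the difference as it stands in the gas phase and use that value in the conductor-like model of toluene: eight pairs out of ten stay within 0.6 kcal/mol; the ranking is kept in 176 of 186 ranked pairs; one reaction energy alone shifts by 1.8 kcal/mol in the median, at least double the 0.2 kcal/mol of a difference; what is measured is the change of medium, not the error of the continuum model.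

In this pair the difference is the same to the tenth at both settings, within the rule's 0.6 kcal/mol; in the gas phase as in the conductor-like model of toluene, the lower reaction energy belongs to the formyl member.

How often such an estimate holds was counted on some computed cases of the class; for further cases it may hold less often.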